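What changes in this step, atom by atom, and what can I carry over to a further step of its kind?

Let us begin with the groups that sit at the reacting atoms in the drawing: `C[N+:8](=[CH2:7])[N-:3]C(=O)C(F)(F)F.CCOC(=O)[C:6]#[CH:5]>>CCOC(=O)[C:6]1=[CH:5][N:3](C(=O)C(F)(F)F)[N:8](C)[CH2:7]1`. As drawn, from left to right, this step is a 1,3-dipolar cycloaddition of an azomethine imine to an alkyne.

Take the azomethine imine. Its central atom is N8, which bears a methyl group, a double bond to the methylene carbon C7 and a single bond to N3. N8 carries the formal positive charge and N3 the formal negative charge. On N3 sits a trifluoroacetyl group, attached through its carbonyl carbon. C7 bears two hydrogens and has no other substituent.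

Now take the alkyne, a terminal one. C5 bears a single hydrogen. C6, joined to C5 by the triple bond, bears the ethyl ester group, attached through its carbonyl carbon.

The right-hand side is a single neutral molecule with a five-membered ring, which runs C6, C5, N3, N8, C7 and back to C6. Two bonds form. C7-C6 is new and joins the methylene carbon to the alkyne carbon that bears the ester group. N3-C5 is new as well and joins the acylated nitrogen to the alkyne carbon that bears the hydrogen. No bond disappears outright in the drawing: C7-N8 drops to a single bond, and C6-C5, triple on the left, is a double bond on the right. The formal charges on N3 and N8 are gone, and each of these nitrogens has three single bonds in the product.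

Electronic energies in the gas phase are used throughout; both levels are run on one set of geometries, from B3LYP-D3(BJ)/def2-SVP; each reaction energy is taken between the separate, relaxed molecules of the two sides. This step's reaction energy is -63.9 kcal/mol at M06-2X/def2-TZVP and -66.1 kcal/mol at ωB97M-V/def2-TZVP: a shift of -2.2 kcal/mol. For this class (137 counted steps), the median shift is -3.2 kcal/mol and eight of ten fall between -4.0 kcal/mol and -2.5 kcal/mol; this step, one of those counted, lies over that span. With a further step of this class in hand, the estimate of the reaction energy at ωB97M-V/def2-TZVP is the value at M06-2X/def2-TZVP less 3.2 kcal/mol, give or take 0.8 kcal/mol, that span's farthest reach from its median; the margin is on the shift between the two levels alone, not on how accurate either level is. This step by the rule: -63.9 kcal/mol less 3.2 kcal/mol comes to -67.1 kcal/mol, against -66.1 kcal/mol at ωB97M-V/def2-TZVP; the two values lie 1.0 kcal/mol apart, outside the margin.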